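Six atoms make up the ring in which the bonds change, and the reaction as drawn shows them: `CS(=O)(=O)n1[cH:5][cH:7][cH:2][cH:4]1.C1CC([CH:6]=[O:1])C1>>CS(=O)(=O)N1[C@H:5]2[CH:7]=[CH:2][C@@H:4]1[O:1][C@@H:6]2C1CCC1`. As drawn, from left to right, this step is a hetero-Diels-Alder reaction of a diene with a heterodienophile. C5, C7, C2 and C4 lie in the five-membered ring of `CS(=O)(=O)n1[cH:5][cH:7][cH:2][cH:4]1`, whose nitrogen bears the methanesulfonyl group and is bonded to both C5 and C4. C6 and O1 are the carbonyl group of `[O:1]=[CH:6]C1CCC1`, which carries the cyclobutyl group. Two bonds form, C5-C6 and C4-O1. C6-O1, C5-C7 and C2-C4 drop to single bonds, and C7-C2 rises to a double bond. The transition state is endo, with the cyclobutyl group as the reference.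

How high is that saddle point? A careful reader asks at once: high in which kind of energy, and high above what? Each answer has to name its terms. Here the level is ωB97M-V/def2-TZVP//B3LYP-D3(BJ)/def2-SVP in the gas phase, the energies are given in electronic energy and a barrier is counted from the separated molecules, unless something else is named. On those terms the calculation finds a barrier that comes to 26.5 kcal/mol in electronic energy above the separated molecules at ωB97M-V/def2-TZVP//B3LYP-D3(BJ)/def2-SVP in the gas phase.

Is bare electronic energy the right quantity to quote? Zero-point energy is the first thing to ask about, and with it the saddle point carries a barrier that comes to 28.6 kcal/mol in electronic energy with zero-point energy above the separated molecules at ωB97M-V/def2-TZVP//B3LYP-D3(BJ)/def2-SVP in the gas phase. Enthalpy is the next candidate, and the calculation brings a barrier that comes to 27.6 kcal/mol in enthalpy above the separated molecules at ωB97M-V/def2-TZVP//B3LYP-D3(BJ)/def2-SVP in the gas phase. For free energy, with every vibration treated as harmonic, the computed value is a barrier that comes to 43.0 kcal/mol in free energy (harmonic, 1 atm) above the separated molecules at ωB97M-V/def2-TZVP//B3LYP-D3(BJ)/def2-SVP in the gas phase.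

Can the soft vibrations be trusted as harmonic? The treatment of low modes after Grimme places each vibration's entropy between that of a harmonic oscillator and that of a free rotor, closer to the rotor the softer the vibration, while zero-point energy and enthalpy stay harmonic. Applied here, it brings a barrier that comes to 43.3 kcal/mol in free energy (low modes after Grimme, 1 atm) above the separated molecules at ωB97M-V/def2-TZVP//B3LYP-D3(BJ)/def2-SVP in the gas phase.

What of the standard state? Changing it, the harmonic treatment comes to a barrier that comes to 41.1 kcal/mol in free energy (harmonic, 1 M) above the separated molecules at ωB97M-V/def2-TZVP//B3LYP-D3(BJ)/def2-SVP in the gas phase. The low-mode treatment, on that same standard state, comes to a barrier that comes to 41.4 kcal/mol in free energy (low modes after Grimme, 1 M) above the separated molecules at ωB97M-V/def2-TZVP//B3LYP-D3(BJ)/def2-SVP in the gas phase.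

One assumption remains to be tested: where does the count start? The two partners also form a complex, a minimum at the reactant end of the path. Starting there brings a barrier that comes to 33.2 kcal/mol in electronic energy above the complex of the two partners at ωB97M-V/def2-TZVP//B3LYP-D3(BJ)/def2-SVP in the gas phase. Beside it stands a barrier that comes to 36.4 kcal/mol in free energy (low modes after Grimme, 1 atm) above the complex of the two partners at ωB97M-V/def2-TZVP//B3LYP-D3(BJ)/def2-SVP in the gas phase.

How far apart do the two zeros lie? Counted from the complex of the two partners the barrier in electronic energy at B3LYP-D3(BJ)/def2-SVP in the gas phase is 9.8 kcal/mol higher than counted from the separated molecules. One caution: in a basis of this size each partner borrows the other's basis functions once the two are close, which lowers the complex and the transition state by a few kcal/mol against the separated molecules (basis-set superposition).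

Where does the step lead? The path has a 21.8 kcal/mol reaction energy in electronic energy between the minima at the two ends of the path at B3LYP-D3(BJ)/def2-SVP in the gas phase. It also has a 14.7 kcal/mol reaction energy in electronic energy between the minima at the two ends of the path at ωB97M-V/def2-TZVP//B3LYP-D3(BJ)/def2-SVP in the gas phase.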